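The forecaster's first thought on seeing `c1coc(/[C:2](=[CH:8]\CCC[CH:4]=[CH2:5])[CH:1]=[CH2:9])n1>>c1coc([C:2]2=[CH:1][CH2:9][CH2:5][C@@H:4]3CCC[C@@H:8]32)n1`: one chain, two partners. As drawn, from left to right, this step is an intramolecular Diels-Alder reaction.

Reading the drawing for my own later use: C9, C1, C2 and C8 make up the conjugated diene, and C2 carries the oxazole ring. C4-C5 is the terminal alkene, tied to C8 through three methylene carbons. Two bonds form, C8-C4 and C9-C5. C2-C1 rises to a double bond, while C8-C2, C1-C9 and C4-C5 each drop to a single bond. The product has a five-membered ring fused to a six-membered ring.

Now the forecast, starting with the height of the barrier. The forecaster reasoned that the alkene carried no activating group. It thought the oxazolyl group on C2 would be a mild perturbation of the diene. The forecaster reasoned that the reaction would lean on being intramolecular, and it expected the short tether to lower the barrier somewhat. The forecaster guessed one value for the barrier from that.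

For the lengths, the forecaster reasoned that the tether would pull C4 toward C8, so C8-C4 should be the shorter forming bond at the saddle point. The bond between the terminal carbons C9 and C5 should stay the longer one. The forecaster pictured a central transition state, neither early nor late.

On to the calculation, and energy comes up here: energies are given in electronic energy at ωB97X-D/def2-SVP//B3LYP-D3(BJ)/def2-SVP in the gas phase and a barrier is counted from the minimum at the reactant end of the path, unless something else is named. The computed climb is a barrier of 23.6 kcal/mol at ωB97X-D/def2-SVP//B3LYP-D3(BJ)/def2-SVP in the gas phase, in electronic energy, above the minimum at the reactant end of the path. The blind forecast of 27.0 kcal/mol for the barrier in electronic energy above the minimum at the reactant end of the path at ωB97X-D/def2-SVP//B3LYP-D3(BJ)/def2-SVP in the gas phase turned out 3.4 kcal/mol too high. The whole step comes with a -41.1 kcal/mol reaction energy at ωB97X-D/def2-SVP//B3LYP-D3(BJ)/def2-SVP in the gas phase, in electronic energy, between the minima at the two ends of the path.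

Then the geometry. The ring fusion at the saddle point is cis. The optimised structure has C8-C4 measuring 2.22 Å at the transition state. The forecast of 2.18 Å for C8-C4 turned out 0.04 Å too short, which counts as a hit. Over at the terminal carbons, the same structure has C9-C5 measuring 2.28 Å. The forecast of 2.38 Å for C9-C5 turned out 0.10 Å too long, which counts as a hit. For scale, the ring closure ends with C8-C4 measuring 1.56 Å at the product end of the path and C9-C5 measuring 1.54 Å.

Next comes the question of how far the bonds have come, and here by bond order is meant the Wiberg bond order in the IAO basis, by charge the IAO charge, at B3LYP-D3(BJ)/def2-SVP. The two new bonds carry a C8-C4 bond order of 0.35 at the transition state and a C9-C5 bond order of 0.35. The diene unit at that point has a C2-C1 bond order of 1.30, a C8-C2 bond order of 1.40 and a C1-C9 bond order of 1.55. The alkene partner shows a C4-C5 bond order of 1.53.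

A look at the terminal carbons: they start with a charge of -0.29 e on C9 at the reactant end of the path and a charge of -0.30 e on C5. At the saddle point they carry a charge of -0.26 e on C9 at the transition state and a charge of -0.27 e on C5.

Last, the timing of the bond changes. Along the path the bonds change in one stage. Along the path C8-C4 and C9-C5 change together, with a synchronicity of 0.99 at the transition state. C8-C4 has made 36% of its change in bond order at the transition state, and C9-C5 has made 35% of its change in bond order. On average the two forming bonds stand at 35% of their change in bond order. The blind forecast that the transition state would be central does not hold: the saddle point is early.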